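The methoxy member: `CC(=O)/[CH:7]=[N+:5](/C)[O-:4].CO[CH:1]=[CH2:2]>>CO[C@H:1]1[C@@H:7](C(C)=O)[N:5](C)[O:4][CH2:2]1`

The cyanomethyl member: `CC(=O)/[CH:7]=[N+:5](/C)[O-:4].N#CC[CH:1]=[CH2:2]>>CC(=O)[C@@H:7]1[N:5](C)[O:4][CH2:2][C@@H:1]1CC#N`

As drawn, from left to right, either reaction is a 1,3-dipolar cycloaddition of a nitrone to an alkene.

Single change between the two: the group on C1 of the alkene. The methoxy member carries a methoxy group there, attached through its oxygen; the cyanomethyl member carries a cyanomethyl group there, a methylene carbon bearing a cyano group. Everything else in the two drawings is shared. C1 is an atom that gains a bond, so the changed group sits directly on a reacting atom. C2, the other alkene carbon, is a bare methylene end in both members.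

The nitrone is the same in both: C7, N5 and O4 in a row, with a positive formal charge on N5 and a negative one on O4. N5 carries a methyl group, and C7 carries an acetyl group and one hydrogen. Two bonds form: C7-C1 and O4-C2. No bond is drawn as breaking. C7-N5 drops to a single bond, and C1-C2 drops to a single bond. Each product is a neutral five-membered ring, running O4, N5, C7, C1, C2. The acetyl group stands on C7 and the changed group on C1, the ring atom next to it.

No lower barrier is named where the two lie within 1.0 kcal/mol; no structure is optimised anew for either level: the geometries are those of B3LYP-D3(BJ)/def2-SVP; the barriers are given in electronic energy, in the gas phase; both members' barriers are counted from the separated molecules. Each member's transition state is the exo one; the endo paths are not compared here.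

At B3LYP/def2-SVP the calculation gives 22.1 kcal/mol for the methoxy member and 18.7 kcal/mol for the cyanomethyl member; the gap is 3.4 kcal/mol, and the lower barrier is the cyanomethyl member's.

For the methoxy member the barrier at B3LYP-D3(BJ)/def2-SVP is 13.4 kcal/mol, for the cyanomethyl member it is 9.6 kcal/mol: the cyanomethyl member has the lower barrier, by 3.8 kcal/mol.

Between B3LYP/def2-SVP and B3LYP-D3(BJ)/def2-SVP the two barriers move by -8.7 kcal/mol (the methoxy member) and -9.1 kcal/mol (the cyanomethyl member): the gap (the cyanomethyl member's barrier less the methoxy member's) goes from -3.4 kcal/mol to -3.8 kcal/mol and so moves by 0.4 kcal/mol.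

Taking the counted pairs of the class together, 211 pairs of 286 reactions, the sizes of the moves have these medians: 8.6 kcal/mol for a barrier, 0.5 kcal/mol for a gap; for eight of ten gaps the move is 1.0 kcal/mol or less; the order that is called at B3LYP/def2-SVP, in 134 pairs, stands at B3LYP-D3(BJ)/def2-SVP in 121, is turned round in none and is too close to call in 13; the count takes in this pair too.

Where a further pair of the class comes in, the gap at B3LYP/def2-SVP carries over to B3LYP-D3(BJ)/def2-SVP as it is, within 1.0 kcal/mol in eight cases of ten; the barriers themselves move at least twice as far: 8.6 kcal/mol in the median against 0.5 kcal/mol; the 1.0 kcal/mol comes from the spread of the gaps' moves and says nothing of the error of either level.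

For this pair the gap's move is 0.4 kcal/mol: within the 1.0 kcal/mol that covers eight cases of ten; the pair's order holds: the cyanomethyl member has the lower barrier at B3LYP/def2-SVP and at B3LYP-D3(BJ)/def2-SVP.

How often such an estimate holds was counted on some computed cases of the class; for further cases it may hold less often.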